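`N#Cc1ccc([C@@:8]23[CH:2]=[CH:7][C@@H:11]([CH:5]=[CH:10]2)[CH2:6][CH2:4]3)cc1`

Look at two bonds, C8-C4 and C11-C6, in the step in front of you: `N#Cc1ccc([C@@:8]23[CH:2]=[CH:7][C@@H:11]([CH:5]=[CH:10]2)[CH2:6][CH2:4]3)cc1>>N#Cc1ccc(-[c:8]2[cH:2][cH:7][cH:11][cH:5][cH:10]2)cc1.[CH2:6]=[CH2:4]`. Both of them break. They tie the two-carbon bridge of C4 and C6 to the rest of the skeleton: C4 sits on C8, the carbon that carries the ring with the cyano group, and C6 sits on the bridgehead C11. And what has to be made? C6-C4 rises to a double bond, and those two carbons leave as ethene. Now look at the ring that stays behind. It has six atoms, C8, C2, C7, C11, C5 and C10, and on the left you see two double bonds in it, C2-C7 and C5-C10. On the right the same six atoms make up an arene ring, joined through C8 to the ring with the cyano group.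

The step drawn here, read from left to right, is a retro-Diels-Alder loss of an alkene from a bicyclooctadiene to an arene.

Where do the structures come from? The saddle point and the minima on both sides were optimised at B3LYP-D3(BJ)/def2-SVP, the geometry's own level. The other two levels you will meet, M06-2X/def2-TZVP and ωB97X-D/def2-TZVP, are single points on those structures. Two questions are open for you now. How high is the barrier of this one saddle point at each level? And what does each level give for the reaction energy?

Unless something else is named, an energy here is an electronic energy at B3LYP-D3(BJ)/def2-SVP in the gas phase, and a barrier is counted from the reactant at its lowest located minimum. Start with the level of the geometry. The calculation finds a barrier in electronic energy above the reactant at its lowest located minimum at B3LYP-D3(BJ)/def2-SVP in the gas phase that comes to 26.4 kcal/mol. For the step from left to right you have a -7.1 kcal/mol reaction energy in electronic energy between the separate, relaxed molecules of the two sides at B3LYP-D3(BJ)/def2-SVP in the gas phase.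

Now keep the structures and take the first of the single points. What comes out for the barrier? Here you get a barrier in electronic energy above the reactant at its lowest located minimum at M06-2X/def2-TZVP//B3LYP-D3(BJ)/def2-SVP in the gas phase that comes to 30.7 kcal/mol. In electronic energy in the gas phase, the change from B3LYP-D3(BJ)/def2-SVP to M06-2X/def2-TZVP//B3LYP-D3(BJ)/def2-SVP raises the barrier, counted from the reactant at its lowest located minimum, by 4.3 kcal/mol. The step as a whole comes out as a -5.1 kcal/mol reaction energy in electronic energy between the separate, relaxed molecules of the two sides at M06-2X/def2-TZVP//B3LYP-D3(BJ)/def2-SVP in the gas phase.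

And the other single point, on those same structures? Your barrier now stands as a barrier in electronic energy above the reactant at its lowest located minimum at ωB97X-D/def2-TZVP//B3LYP-D3(BJ)/def2-SVP in the gas phase that comes to 33.6 kcal/mol. In electronic energy in the gas phase, the change from B3LYP-D3(BJ)/def2-SVP to ωB97X-D/def2-TZVP//B3LYP-D3(BJ)/def2-SVP raises the barrier, counted from the reactant at its lowest located minimum, by 7.2 kcal/mol. For the step from left to right, you finish with a -4.6 kcal/mol reaction energy in electronic energy between the separate, relaxed molecules of the two sides at ωB97X-D/def2-TZVP//B3LYP-D3(BJ)/def2-SVP in the gas phase.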